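`COC(=O)[C:6]1=[C:5](F)[CH2:7][C:3](=[O:2])[CH2:9]1`

Let us start with what stands on the board. We have a five-membered ring, and C3 in it carries the carbonyl oxygen O2. C3 is flanked by two methylene carbons, C7 and C9. The ring double bond is C5-C6. C5 carries the fluorine and is joined to C7, while C6 carries the methyl ester group and is joined to C9. So both substituted carbons stand one atom away from C3.

We write the step out in full: `COC(=O)[C:6]1=[C:5](F)[CH2:7][C:3](=[O:2])[CH2:9]1>>COC(=O)[C:6]([C:5](F)=[CH2:7])=[CH2:9].[C-:3]#[O+:2]`.

The step drawn here, read from left to right, is a cheletropic loss of carbon monoxide from a cyclic ketone to a diene.

Now we follow the atoms across the arrow. C7-C3 breaks, C9-C3 breaks, and C3 leaves with O2 as carbon monoxide. C7-C5 rises to a double bond, C6-C9 rises to a double bond, C3-O2 rises to a triple bond, and C5-C6 drops to a single bond. Two bonds break, and the open chain that stays behind is a diene with the fluorine and the ester group on its two inner carbons.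

How much should all this cost? The forecaster reasoned that both bonds would break synchronously. It expected the emerging diene to stabilise the saddle point. That should keep the barrier well below a bond dissociation energy. For the overall step, the forecaster weighed two lost carbon-carbon single bonds against a very strong carbon-oxygen triple bond and the conjugation of the diene. With the ester group conjugated, it expected a mildly uphill step in electronic energy.

Now we need a convention for the numbers. Energies are given in electronic energy at ωB97M-V/def2-TZVP//B3LYP-D3(BJ)/def2-SVP in the gas phase, unless something else is named, and a barrier is counted from the reactant at its lowest located minimum.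

For the saddle point of this step the calculation arrives at a 56.1 kcal/mol barrier in electronic energy above the reactant at its lowest located minimum at ωB97M-V/def2-TZVP//B3LYP-D3(BJ)/def2-SVP in the gas phase. The blind forecast of 47.0 kcal/mol for the barrier in electronic energy above the reactant at its lowest located minimum at ωB97M-V/def2-TZVP//B3LYP-D3(BJ)/def2-SVP in the gas phase lies 9.1 kcal/mol under the calculated value.

Where does the count start? The path has its own reactant end, and from there we have a 56.1 kcal/mol barrier in electronic energy above the minimum at the reactant end of the path at ωB97M-V/def2-TZVP//B3LYP-D3(BJ)/def2-SVP in the gas phase.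

Next we keep the geometries and change the level: the barrier in electronic energy above the reactant at its lowest located minimum in the gas phase, always with the saddle point and the minima on both sides as optimised at B3LYP-D3(BJ)/def2-SVP, comes to 54.1 kcal/mol at B3LYP-D3(BJ)/def2-SVP, 50.5 kcal/mol at B3LYP-D3(BJ)/def2-TZVP, 53.7 kcal/mol at M06-2X/6-311+G(d,p), 61.4 kcal/mol at PBE0-D3(BJ)/def2-SVP and 56.1 kcal/mol at ωB97M-V/def2-TZVP. We take these one at a time against the level of the geometry. With the first change, in electronic energy in the gas phase, the change from B3LYP-D3(BJ)/def2-SVP to B3LYP-D3(BJ)/def2-TZVP//B3LYP-D3(BJ)/def2-SVP lowers the barrier, counted from the reactant at its lowest located minimum, by 3.6 kcal/mol. On the next line of the board, in electronic energy in the gas phase, the change from B3LYP-D3(BJ)/def2-SVP to M06-2X/6-311+G(d,p)//B3LYP-D3(BJ)/def2-SVP moves the barrier, counted from the reactant at its lowest located minimum, by 0.4 kcal/mol, which counts as about the same. For the third comparison, in electronic energy in the gas phase, the change from B3LYP-D3(BJ)/def2-SVP to PBE0-D3(BJ)/def2-SVP//B3LYP-D3(BJ)/def2-SVP raises the barrier, counted from the reactant at its lowest located minimum, by 7.3 kcal/mol.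

Last comes the medium: going from the gas phase to a conductor-like polarizable continuum model of toluene at B3LYP-D3(BJ)/def2-SVP, in electronic energy, raises the barrier, counted from the reactant at its lowest located minimum, by 1.2 kcal/mol, and going from the gas phase to the SMD (solvation model based on density) continuum model of toluene at B3LYP-D3(BJ)/def2-SVP, in electronic energy, raises the barrier, counted from the reactant at its lowest located minimum, by 2.9 kcal/mol. The other medium comes next: going from the gas phase to a conductor-like polarizable continuum model of acetonitrile at B3LYP-D3(BJ)/def2-SVP, in electronic energy, raises the barrier, counted from the reactant at its lowest located minimum, by 2.1 kcal/mol, and going from the gas phase to the SMD (solvation model based on density) continuum model of acetonitrile at B3LYP-D3(BJ)/def2-SVP, in electronic energy, raises the barrier, counted from the reactant at its lowest located minimum, by 3.7 kcal/mol.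

Where does the step lead?

The step has a reaction energy of 29.4 kcal/mol in electronic energy between the minima at the two ends of the path at B3LYP-D3(BJ)/def2-SVP in the gas phase.

It also shows a reaction energy of 24.2 kcal/mol in electronic energy between the minima at the two ends of the path at ωB97M-V/def2-TZVP//B3LYP-D3(BJ)/def2-SVP in the gas phase.

It ends with a reaction energy of 24.6 kcal/mol in electronic energy between the separate, relaxed molecules of the two sides at ωB97M-V/def2-TZVP//B3LYP-D3(BJ)/def2-SVP in the gas phase.

The blind forecast of 6.0 kcal/mol for the reaction energy in electronic energy between the separate, relaxed molecules of the two sides at ωB97M-V/def2-TZVP//B3LYP-D3(BJ)/def2-SVP in the gas phase lies 18.6 kcal/mol under the calculated value.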